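At the reactant end of the path, before any bond has started to change, I have two molecules on the page, and the whole step drawn out is `O=[C:6]=[CH:1]Cl.COC(=O)[CH:8]=[O:9]>>COC(=O)[C@H:8]1[C@@H:1](Cl)[C:6](=O)[O:9]1`. The step drawn here, read from left to right, is a [2+2] cycloaddition of a ketene with a carbonyl compound to a beta-lactone.

I start with what each partner brings. The ketene is chloroketene, `O=[C:6]=[CH:1]Cl`. Its central carbon, C6, carries a double bond to its own oxygen and a second double bond to C1. C1 is the end carbon of the ketene, and it bears one chlorine and one hydrogen. The carbonyl compound is methyl glyoxylate, `COC(=O)[CH:8]=[O:9]`. Its aldehyde carbon, C8, is double-bonded to O9 and bears one hydrogen and the methyl ester group, whose own carbonyl carbon sits directly on C8. O9 carries nothing beyond its bond to C8. So each of the two reacting carbons that end up joined has a group on it: chlorine on C1, the ester on C8.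

Now the bookkeeping, which needs only a pencil. Two bonds form. C1-C8 forms between the two carbons, and C6-O9 forms between the central carbon of the ketene and the aldehyde oxygen. Two bonds change without going away: C1-C6 drops to a single bond, and C8-O9 drops to a single bond. The double bond from C6 to its own oxygen stays, and the ester group takes no part in the bond changes.

The product is `COC(=O)[C@H:8]1[C@@H:1](Cl)[C:6](=O)[O:9]1`. Its four-membered ring runs from C8 to C1, from C1 to C6, from C6 to O9 and from O9 back to C8. C6 is the ring carbonyl carbon. C1 keeps its chlorine and its hydrogen, C8 keeps its ester group and its hydrogen, so chlorine and ester stand on neighbouring ring carbons. Neither C1 nor C8 is a stereocentre in the reactants, and both are stereocentres in the product as drawn.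

At the saddle point of this step, the ester carbonyl group is s-trans to the reacting C8-O9 double bond. How far have the two new bonds come at that point, and where does this step stand among others of its class?

At B3LYP-D3(BJ)/def2-SVP in the gas phase: electronic energies, counted from the complex of the two partners; a bond's progress is the share made of its change in Wiberg bond order between the path's two ends. This step's barrier is 19.1 kcal/mol and its reaction energy -32.2 kcal/mol. The saddle point has C1-C8 at 2.32 Å (bond order 0.26) and C6-O9 at 1.87 Å (bond order 0.37). 31%: so far, on the mean, the two forming bonds have come at the saddle point; over 342 steps of the class, computed alike, the median is 34%, and the middle eight tenths run from 29% to 41%: this step lies inside that span. Up to a reaction energy of -30.7 kcal/mol, their median, these steps make up the more downhill half, with saddle points at a median of 32%; the other half at 36%: 4 points apart, the more downhill half the less far along, but step by step the tie is weak (a correlation of +0.33 between reaction energy and progress; under +0.50): in this class the two halves do not part clearly; this step is of the more downhill half. Three classes computed alike, in the order of their median reaction energies, each with that median and with the median of how far the bonds have come at its saddle points: 123 steps of the kind a 1,3-dipolar cycloaddition of an azomethine ylide to an alkyne: -67.2 kcal/mol, 21%; this step's own class, 342 steps: -30.7 kcal/mol, 34%; 74 steps of the kind a loss of dinitrogen from a 2,5-disubstituted tetrazole to a nitrile imine: +20.4 kcal/mol, 68%. In this step's class the bonds have come within 7 points of the class's median in eight of ten or more of the steps: so much to allow for on a next step of the class.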